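Two bonds have to be made in `C=C[N:5]=[N+:2]=[N-:7].N#Cc1cccc([C:6]#[CH:4])c1>>C=C[n:5]1[n:2][n:7][cH:4][c:6]1-c1cccc(C#N)c1`: N5-C6 and N7-C4. As drawn, none has to be broken. As drawn, from left to right, this step is a 1,3-dipolar cycloaddition of an azide to an alkyne.

N5 is the azide nitrogen that carries the vinyl group, and N7 is the terminal nitrogen of the azide, with N2 between them. The azide is drawn with a positive formal charge on N2 and a negative formal charge on N7. C4 is the alkyne carbon that carries hydrogen, and C6 is the alkyne carbon joined to the aryl ring, which holds the cyano group at its meta position. Each new bond joins a nitrogen of the azide to a carbon of the alkyne. The drawn product has a new five-membered ring. Its atoms run N5, N2, N7, C4, C6 round the ring, so the vinyl group and the aryl ring stand on neighbouring ring atoms, N5 and C6. The cyano group and the vinyl group are drawn unchanged on both sides. N2-N7 is drawn double in the azide, and C6-C4 is drawn triple in the alkyne.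

The height of the barrier and the place of the transition state lie outside the drawing and come from the calculation. The level is B3LYP-D3(BJ)/def2-SVP in the gas phase, the energies are given in electronic energy and a barrier is counted from the complex of the two partners, unless something else is named. For the bonds, by bond order is meant the Wiberg bond order in the IAO basis.

The pairs to look at are N5 with C6 and N7 with C4, and in the calculation, once 26% of the stretch of the path in which the bonds change lies behind, the electronic energy at B3LYP-D3(BJ)/def2-SVP in the gas phase has come to 19.0 kcal/mol above the complex of the two partners; N5-C6 measures 2.29 Å (bond order 0.20), N7-C4 measures 2.14 Å (0.29). Where does the transition state lie on this path? 30% of the stretch of the path in which the bonds change lies before the transition state. How high does it stand? The calculation gives a 19.2 kcal/mol barrier above the complex of the two partners, in electronic energy at B3LYP-D3(BJ)/def2-SVP in the gas phase. Beside it stands a 24.2 kcal/mol barrier above the complex of the two partners, in electronic energy at ωB97M-V/def2-TZVP//B3LYP-D3(BJ)/def2-SVP in the gas phase. How far along their change do the two forming bonds stand at the transition state? At the transition state the two forming bonds stand, on average, at 22% of their change in bond order; under 40% counts as early and over 60% as late, so it is early; the per cent of the stretch measures something else, the place on the way. The path runs in one stage.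

Then C4 and C6 come into view again, with their partners N7 and N5: once 74% of the stretch of the path in which the bonds change lies behind, the electronic energy at B3LYP-D3(BJ)/def2-SVP in the gas phase has come to 17.2 kcal/mol below the complex of the two partners; N5-C6 measures 1.83 Å (bond order 0.80), N7-C4 measures 1.51 Å (1.08). From the point at 74% of that stretch the energy has 46.7 kcal/mol yet to fall to the minimum at the product end of the path. The whole path carries a reaction energy of -63.9 kcal/mol between the minima at the two ends of the path, in electronic energy at B3LYP-D3(BJ)/def2-SVP in the gas phase.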